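The groups on the reacting atoms can be read straight off the drawing: `[CH:8]#[N+:4][CH2-:7].O=[N+]([O-])/[CH:3]=[CH:9]/C(F)(F)F>>O=[N+]([O-])[C@H:3]1[CH2:7][N:4]=[CH:8][C@@H:9]1C(F)(F)F`. The step drawn here, read from left to right, is a 1,3-dipolar cycloaddition of a nitrile ylide to an alkene. In the alkene `O=[N+]([O-])/[CH:3]=[CH:9]/C(F)(F)F`, C3 bears a nitro group and one hydrogen, while C9 bears a trifluoromethyl group and one hydrogen. These two groups are drawn trans across C9-C3. The nitrogen of the nitro group is attached directly to C3, and the three fluorines sit on the carbon attached to C9. The ylide `[CH:8]#[N+:4][CH2-:7]` is a chain of three heavy atoms, C8, N4 and C7, and carries nothing but hydrogen on its carbons. C8 is a terminal carbon with one hydrogen, triple-bonded to N4. N4 carries a formal plus charge. C7 is a methylene end with a formal minus charge. The two carbon ends of the ylide meet the two alkene carbons, and two bonds form: C8-C9 and C7-C3. The methylene end C7 joins the nitro-bearing C3, and the terminal C8 joins the trifluoromethyl-bearing C9. C9-C3 drops to a single bond. The product `O=[N+]([O-])[C@H:3]1[CH2:7][N:4]=[CH:8][C@@H:9]1C(F)(F)F` has a new ring of five atoms, C3, C7, N4, C8 and C9, with a carbon-nitrogen double bond between N4 and C8 in place of the triple bond. The formal charges on N4 and C7 are gone, and the nitro group keeps its own. C3 now bears the nitro group and one hydrogen inside the ring, C9 the trifluoromethyl group and one hydrogen, and both are drawn as stereocentres. Barriers from the complex of the two partners, in electronic energy, in the gas phase, on geometries optimised at B3LYP-D3(BJ)/def2-SVP. The barriers here count from the complex to which the two molecules first bind: at B3LYP-D3(BJ)/def2-SVP it lies 8.9 kcal/mol below them, and from them the barrier would read -8.8 kcal/mol, a negative number. One caution: in a basis of this size each partner borrows the other's basis functions once the two are close, which lowers the complex and the transition state by a few kcal/mol against the separated molecules (basis-set superposition). From B3LYP-D3(BJ)/def2-SVP to B3LYP-D3(BJ)/def2-TZVP this step's barrier goes from 0.1 kcal/mol to 0.3 kcal/mol: by +0.2 kcal/mol. Among the 193 steps of its class computed alike the median move is +0.3 kcal/mol; between -0.3 kcal/mol and +0.7 kcal/mol lie eight of ten: this step lies inside that span. The class's median move, +0.3 kcal/mol, is small: what counts on a next step of this class computed alike is the allowance: the barrier at B3LYP-D3(BJ)/def2-SVP with the median added came within 0.6 kcal/mol of the barrier at B3LYP-D3(BJ)/def2-TZVP in eight of ten or more of these steps. For this step the sum is 0.4 kcal/mol and the barrier at B3LYP-D3(BJ)/def2-TZVP 0.3 kcal/mol: 0.1 kcal/mol apart, within the allowance; taken as it is, the barrier at B3LYP-D3(BJ)/def2-SVP misses that at B3LYP-D3(BJ)/def2-TZVP by 0.2 kcal/mol; this step is one of the 193 steps counted.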